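Which bonds change in `O=[c:4]1[o:8][n:3][c:7](-[c:6]2cccc(-c3ccc(F)cc3)c2)[o:9]1>>O=[C:4]=[O:8].Fc1ccc(-c2ccc[c:6]([N:3]=[C:7]=[O:9])c2)cc1`, and how high is the barrier of this step?

As drawn, from left to right, this step is a loss of carbon dioxide from a dioxazolone to an isocyanate (the Lossen type).

C6-N3 has to form, and C6-C7, N3-O8 and C4-O9 have to break. The reactant `O=[c:4]1[o:8][n:3][c:7](-[c:6]2cccc(-c3ccc(F)cc3)c2)[o:9]1` is one neutral molecule built on a five-membered ring of C4, O8, N3, C7 and O9. C4 bears a carbonyl oxygen outside the ring and is bonded to both ring oxygens, O8 and O9. O8 links C4 to N3, O9 links C4 to C7, and N3 and C7 are joined by a double bond as drawn. N3 bears nothing beyond its two ring neighbours, and no hydrogen sits on any of the five ring atoms. The substituent on C7 is a benzene ring, attached through its carbon C6. That benzene ring carries, meta to C6, a second benzene ring, and this second ring has a fluorine para to the bond that joins the two rings. C6 is the one atom of this biaryl part with a bond that changes.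

Two molecules stand on the right of the arrow. The first, `O=[C:4]=[O:8]`, is carbon dioxide: O8-C4 rises to a double bond, and C4 keeps its carbonyl oxygen. The second is `[O:9]=[C:7]=[N:3][c:6]1cccc(-c2ccc(F)cc2)c1`, in which the five-membered ring is gone. N3 now bears the biaryl part through C6 and stays bonded to C7, and C7-O9 rises to a double bond, which gives the open chain of C6, N3, C7 and O9.

The geometries come from B3LYP-D3(BJ)/def2-SVP; the barriers, electronic energies in the gas phase, count from the reactant at its lowest located minimum. The barrier of this step: 42.3 kcal/mol at B3LYP-D3(BJ)/def2-SVP; 45.0 kcal/mol at ωB97M-V/def2-TZVP; the move, +2.7 kcal/mol. In its class, 132 steps computed alike, the same change comes to +3.4 kcal/mol in the median and to between +2.7 kcal/mol and +4.7 kcal/mol in eight of ten: this step lies at the lower edge of that span. A next step of this class computed alike: its barrier at B3LYP-D3(BJ)/def2-SVP plus the class's median, give or take 1.3 kcal/mol, is what to expect at ωB97M-V/def2-TZVP: it held in eight of ten or more of these steps. This step's own sum, 45.7 kcal/mol, misses its barrier at ωB97M-V/def2-TZVP by 0.7 kcal/mol: within the allowance.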